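Start with what sits on the reacting atoms. One partner is the same in all seven reactions, `Cl[C:8]#[N+:2][N-:1]c1ccccc1`: C8 carries a chlorine, N1 carries a phenyl ring, and N2 stands between them. The other partner is a terminal alkyne, `OC[C:4]#[CH:7]` in the hydroxymethyl member. C7 bears only a hydrogen, and C4 bears the group that varies. Drawn in full, that member reads `Cl[C:8]#[N+:2][N-:1]c1ccccc1.OC[C:4]#[CH:7]>>OC[c:4]1[n:1](-c2ccccc2)[n:2][c:8](Cl)[cH:7]1`. Two bonds form, C8-C7 and N1-C4, and the reacting atoms make a ring of five at the transition state. The product `OC[c:4]1[cH:7][c:8](Cl)[n:2][n:1]1-c1ccccc1` has a ring of five atoms: N1, N2, C8, C7 and C4.

In every member the drawn product puts the varied group on C4, right beside the nitrogen that holds the phenyl ring. The chlorine stays on C8, and C7 keeps its hydrogen between the two substituted ring carbons. The varied group therefore stands directly at one of the two new bonds.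

The atom attached to C4 sorts the alkynes as drawn. Carbon stands there in the hydroxymethyl, methyl and ethyl members, `[CH:7]#[C:4]CO`, `[CH:7]#[C:4]C` and `[CH:7]#[C:4]CC`, and the hydroxymethyl oxygen sits on that attached carbon. Oxygen stands there in the methoxy member, `[CH:7]#[C:4]OC`, and sulfur in the methylthio member, `[CH:7]#[C:4]SC`. A halogen sits directly on C4 in the chloro and bromo members, `C#CCl` and `C#CBr`.

Here is what a forecaster expected from the structures alone. The forecaster reasoned that the chlorine on C8 would make this partner somewhat more electrophilic than usual. The forecaster reasoned that an alkyne with lowered orbitals or strong polarisation should help most, with C7 facing C8 and C4 facing N1. The forecaster expected that the bromo and chloro members would have the lowest barriers because their halogens should lower the alkyne orbitals. The forecaster expected that bromo would come slightly ahead of chloro because bromine should be more polarisable and a weaker donor. The forecaster expected that the methoxy member would slip in between the two halogens because its alkyne should be strongly polarised in the matched direction. The methylthio member should come next because its polarisation should be less clean. The forecaster judged that the alkyl groups would be mild donors and mistakenly took them to work against an electrophilic partner, when donors in fact favour reaction with such a partner, and it expected that they would fill the rest of the order. On that mistaken premise, the forecaster expected that hydroxymethyl would come first among these because the pull of its oxygen should temper the donation. Methyl should come next, and ethyl should come last because its extra carbon near the forming N1-C4 bond would bring no electronic help.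

Now the barriers. Here the level is ωB97M-V/def2-TZVP//B3LYP-D3(BJ)/def2-SVP in the gas phase, energies are told in electronic energy and a barrier is measured from the separated molecules, save where something else is named. The blind forecast that the barriers would rise in the order the bromo member, the methoxy member, the chloro member, the methylthio member, the hydroxymethyl member, the methyl member and the ethyl member does not hold: in rising order of the barrier in electronic energy above the separated molecules at ωB97M-V/def2-TZVP//B3LYP-D3(BJ)/def2-SVP in the gas phase: the hydroxymethyl member, 1.0 kcal/mol; the methylthio member, 3.4 kcal/mol; the ethyl member, 4.8 kcal/mol, and the methoxy member, 5.1 kcal/mol, and the methyl member, 5.3 kcal/mol, and the bromo member, 5.5 kcal/mol, and the chloro member, 5.8 kcal/mol, about the same. Those seven values span a range of 4.8 kcal/mol between the lowest and the highest value of the barrier in electronic energy above the separated molecules at ωB97M-V/def2-TZVP//B3LYP-D3(BJ)/def2-SVP in the gas phase in the series. Next to that stands a range of 8.2 kcal/mol between the lowest and the highest value of the barrier in electronic energy above the separated molecules at B3LYP-D3(BJ)/def2-SVP in the gas phase in the series. One value in that second set is a -6.6 kcal/mol barrier in electronic energy above the separated molecules at B3LYP-D3(BJ)/def2-SVP in the gas phase for the hydroxymethyl member.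

Then the shape of the crossing point itself. By bond order is meant the Wiberg bond order in the IAO basis, by charge the IAO charge, at B3LYP-D3(BJ)/def2-SVP. The transition state is early in all seven members. How far have the two new bonds come in individual members? C8-C7 stands at 17% of its change in bond order at the transition state of the hydroxymethyl member, and N1-C4 stands at 9% of its change in bond order. C8-C7 stands at 13% of its change in bond order at the transition state of the methoxy member, and N1-C4 stands at 11% of its change in bond order. At the transition state of the methoxy member, C8-C7 and N1-C4 are about equally far along, and C8-C7 and N1-C4 are about equally far along at the transition state of the chloro member.

A chemist looks next at the carbon that carries the group. With carbon attached to C4, the calculation has -0.02 e on C4 at the transition state of the hydroxymethyl member, 0.00 e on C4 at the transition state of the methyl member and -0.01 e on C4 at the transition state of the ethyl member. The oxygen and sulfur groups come with 0.16 e on C4 at the transition state of the methoxy member and -0.20 e on C4 at the transition state of the methylthio member. The halogen alkynes carry -0.11 e on C4 at the transition state of the chloro member and -0.18 e on C4 at the transition state of the bromo member. Does the charge on C4 go along with the barrier? Among the seven members, in five of the eight pairs that differ in both, the lower barrier in electronic energy above the separated molecules at ωB97M-V/def2-TZVP//B3LYP-D3(BJ)/def2-SVP in the gas phase goes with the more negative charge on C4 at the transition state, in the other three with the more positive: the two do not go one way together; in three further pairs the barrier differs though that charge does not.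

Now the N1-C4 distance, taken in the same three groups. The optimised structures with carbon on C4 have an N1-C4 distance of 2.73 Å at the transition state of the hydroxymethyl member, an N1-C4 distance of 2.65 Å at the transition state of the methyl member and an N1-C4 distance of 2.64 Å at the transition state of the ethyl member. With oxygen or sulfur attached, the calculation has an N1-C4 distance of 2.46 Å at the transition state of the methoxy member and an N1-C4 distance of 2.68 Å at the transition state of the methylthio member. The halogen members stand at an N1-C4 distance of 2.59 Å at the transition state of the chloro member and an N1-C4 distance of 2.63 Å at the transition state of the bromo member. Does this distance go along with the barrier?

Among the seven members, in every pair that differs in both, the lower barrier in electronic energy above the separated molecules at ωB97M-V/def2-TZVP//B3LYP-D3(BJ)/def2-SVP in the gas phase goes with the longer N1-C4 distance at the transition state; in one further pair the barrier differs though that distance does not.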